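`O=[N+]([O-])/[CH:3]=[CH:8]/[CH:2]=[CH2:6].CNC(=O)[CH:1]=[CH2:4]`

The bonds change within a ring of six atoms at the saddle point: C1, C4, C6, C2, C8 and C3. Four of them, C3, C8, C2 and C6, come from the nitro-substituted diene `O=[N+]([O-])/[CH:3]=[CH:8]/[CH:2]=[CH2:6]`, held s-cis. The other two, C1 and C4, come from the alkene `CNC(=O)[CH:1]=[CH2:4]`, whose C1 bears the methylamide group. The approach is endo.

What do the drawn structures demand? Two bonds form. C6-C4 is a new bond between the two methylene ends, and C3-C1 is a new bond between the carbon that bears the nitro group and the carbon that bears the amide group. Inside the diene, C6-C2 drops to a single bond, C8-C3 drops to a single bond, and C2-C8 rises to a double bond. In the alkene, C4-C1 drops to a single bond. The result is the cyclohexene `CNC(=O)[C@H]1CCC=C[C@H]1[N+](=O)[O-]`, with the nitro and amide groups on neighbouring ring carbons.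

Where do the structures come from? The saddle point and the minima on both sides of it were optimised at B3LYP-D3(BJ)/def2-SVP in the gas phase. Every other level named below is a single point on those structures.

How is the energy counted? Throughout, barriers are counted from the separated molecules; unless something else is named they are given in electronic energy, in the gas phase, at B3LYP-D3(BJ)/def2-SVP.

How far does the height of this one saddle point depend on the level that evaluates it? Three other levels are at hand, and each is put against the level of the geometries.

What does the other basis set do while the level keeps its first part? Here, set against B3LYP-D3(BJ)/def2-SVP, B3LYP-D3(BJ)/6-31G(d)//B3LYP-D3(BJ)/def2-SVP moves the barrier, counted from the separated molecules, by 0.4 kcal/mol, which counts as about the same, both in electronic energy in the gas phase.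

What happens on going to the first of the two remaining levels? In this case, set against B3LYP-D3(BJ)/def2-SVP, M06-2X/6-311+G(d,p)//B3LYP-D3(BJ)/def2-SVP raises the barrier, counted from the separated molecules, by 4.8 kcal/mol, both in electronic energy in the gas phase.

And for the last level? There, set against B3LYP-D3(BJ)/def2-SVP, M06-2X/def2-TZVP//B3LYP-D3(BJ)/def2-SVP raises the barrier, counted from the separated molecules, by 7.0 kcal/mol, both in electronic energy in the gas phase.

What, then, are the barriers themselves, in the same order of levels? The starting value is a barrier in electronic energy above the separated molecules at B3LYP-D3(BJ)/def2-SVP in the gas phase that comes to 4.8 kcal/mol. The second entry is a barrier in electronic energy above the separated molecules at B3LYP-D3(BJ)/6-31G(d)//B3LYP-D3(BJ)/def2-SVP in the gas phase that comes to 5.2 kcal/mol. The third single point yields a barrier in electronic energy above the separated molecules at M06-2X/6-311+G(d,p)//B3LYP-D3(BJ)/def2-SVP in the gas phase that comes to 9.6 kcal/mol. The fourth yields a barrier in electronic energy above the separated molecules at M06-2X/def2-TZVP//B3LYP-D3(BJ)/def2-SVP in the gas phase that comes to 11.8 kcal/mol.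

What lies on the product side of the saddle point? The level of the geometries has a reaction energy of -46.7 kcal/mol in electronic energy between the separate, relaxed molecules of the two sides at B3LYP-D3(BJ)/def2-SVP in the gas phase. Next in order stands a reaction energy of -45.6 kcal/mol in electronic energy between the separate, relaxed molecules of the two sides at B3LYP-D3(BJ)/6-31G(d)//B3LYP-D3(BJ)/def2-SVP in the gas phase. The third level returns a reaction energy of -48.7 kcal/mol in electronic energy between the separate, relaxed molecules of the two sides at M06-2X/6-311+G(d,p)//B3LYP-D3(BJ)/def2-SVP in the gas phase. The series closes with a reaction energy of -46.0 kcal/mol in electronic energy between the separate, relaxed molecules of the two sides at M06-2X/def2-TZVP//B3LYP-D3(BJ)/def2-SVP in the gas phase.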